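A: Start with what the forecaster could see, and what it could not. It had the two drawn structures, `[H]/[N:2]=[N+:5](/[C-:9]=C)[C:3](=C)C=C` and `[H]/N=N/C(=C)C(=C)C=C`, the bonds that change, and the method. It had no number of the calculation.

B: Read the drawing for me.

A: N5 bears the formal positive charge and C9 the formal negative one. Both C9 and C3 are bonded to N5. In the product C3 is bonded to C9, and no formal charges remain. C9-C3 forms and C3-N5 breaks.

B: How did the reasoning go from there?

A: The forecaster pictured C3 moving from N5 to C9 through an array of these three atoms. It reasoned that a change from a charge-separated reactant to a neutral conjugated product should release much energy. The transition state was therefore expected to come early, with the breaking bond expected to be stretched only in part and the forming bond expected to be still long.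

B: And the height of the barrier?

A: The forecaster argued that the migrating carbon could bridge with its own pi system engaged, and it thought that this would ease the shift. It also reasoned that C9 and C3 would need scant reorganisation, since both already sit on the same nitrogen. Against this, the forecaster thought that a shift of this kind would have a cost of its own. Weighing these, it expected a barrier that would be neither trivial nor prohibitive.

B: Now the calculation. Geometry before energy. Where does the forming bond stand at the saddle point?

A: The optimised saddle point has a C9-C3 distance of 1.85 Å at the transition state, and the bond ends as a C9-C3 distance of 1.49 Å at the product end of the path. The blind forecast of 2.15 Å for C9-C3 at the transition state was 0.30 Å too long.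

B: What of the breaking bond?

A: It starts from a C3-N5 distance of 1.46 Å at the reactant end of the path and the saddle point shows a C3-N5 distance of 1.64 Å at the transition state. For this length, the forecast of 1.85 Å for C3-N5 was 0.21 Å too long.

B: Does the imaginary mode involve both bonds?

A: The structure carries a single imaginary frequency of 653i cm-1. Within that mode, C9-C3 makes up 64% of the stretching of the two forming and breaking bonds in the imaginary mode, and C3-N5 makes up 36% of the stretching of the two forming and breaking bonds in the imaginary mode.

B: Lengths are one measure. What do the bond orders say?

A: A convention is needed here: bond orders are Wiberg bond orders in the IAO basis and charges are IAO charges, at B3LYP-D3(BJ)/def2-SVP. The computed values are a C9-C3 bond order of 0.44 at the transition state and a C3-N5 bond order of 0.64. Expressed as progress, C9-C3 has covered 41% of the way to its product bond order, and C3-N5 has covered 34% of the way to its product bond order.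

B: And the two averaged?

A: On average the two forming and breaking bonds stand at 38% of their change in bond order. As to the position of the saddle point, the blind forecast that the transition state would be early holds: this is an early transition state.

B: Is there any intermediate stop along the way?

A: In the calculation, the path has a single stage.

B: Then the energies. State the convention.

A: Throughout, energies are given in electronic energy at ωB97M-V/def2-TZVP//B3LYP-D3(BJ)/def2-SVP in the gas phase, unless something else is named, and a barrier is counted from the minimum at the reactant end of the path. The calculation finds a reaction energy of -48.1 kcal/mol in electronic energy between the minima at the two ends of the path at ωB97M-V/def2-TZVP//B3LYP-D3(BJ)/def2-SVP in the gas phase.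

B: How high is the climb?

A: The saddle point lies at a barrier of 32.7 kcal/mol in electronic energy above the minimum at the reactant end of the path at ωB97M-V/def2-TZVP//B3LYP-D3(BJ)/def2-SVP in the gas phase. The blind forecast of 18.0 kcal/mol for the barrier in electronic energy above the minimum at the reactant end of the path at ωB97M-V/def2-TZVP//B3LYP-D3(BJ)/def2-SVP in the gas phase was 14.7 kcal/mol too low.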